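`Brc1ccc(-[c:3]2[n:5][n:6][cH:1][n:2][n:9]2)cc1.CO[C:7]#[CH:4]>>CO[C:7]1=[CH:4][C@:3]2(c3ccc(Br)cc3)[N:5]=[N:6][C@H:1]1[N:2]=[N:9]2`

`Brc1ccc(-[c:3]2[n:5][n:6][cH:1][n:2][n:9]2)cc1.C[C:7]#[CH:4]>>C[C:7]1=[CH:4][C@:3]2(c3ccc(Br)cc3)[N:5]=[N:6][C@H:1]1[N:2]=[N:9]2`

The pair shown is made of two reactions of a single class: each time, from left to right as drawn, a Diels-Alder reaction of an azine with an alkyne.

In both the methoxy member and the methyl member, the left-hand side holds the same tetrazine: a six-membered ring of C3, N5, N6, C1, N2 and N9, with a bromophenyl group on C3 and a hydrogen on C1. C3 and C1 are separated by two nitrogens on either path round the ring. Beside it stands a terminal alkyne, with C7 triple-bonded to C4 and a hydrogen on C4. The right-hand side of each reaction is a single bicyclic molecule: C3 and C1 are the bridgeheads, and three two-atom bridges link them, C4-C7, N5-N6 and N9-N2.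

Two bonds form, C3-C4 and C1-C7. No bond on the left-hand side is gone outright from the right-hand side. In the old ring, C3-N5, C3-N9, N6-C1 and N2-C1 drop to single bonds, while N5-N6 and N9-N2 rise to double bonds. C4-C7, a triple bond on the left-hand side, is a double bond on the right-hand side.

The one change from member to member is the group on C7: the methoxy member has a methoxy group there, bound through its oxygen, and the methyl member has a methyl group. On each side of both reactions, that group sits directly on C7, an atom whose bonds change.

Gas phase and electronic energy are common to the four reaction energies; the same structures, those optimised at B3LYP-D3(BJ)/def2-SVP, are used at both levels; either member's reaction energy is a difference between the separate, relaxed molecules of the two sides: right-hand side less left-hand side; reaction energies are ranked with their signs, the more negative being the lower, and not ranked at 1.0 kcal/mol or less apart.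

The methoxy member's reaction energy at B3LYP/def2-SVP amounts to -35.0 kcal/mol, the methyl member's to -26.3 kcal/mol: a difference of 8.7 kcal/mol, and the methoxy member lies lower.

At B3LYP-D3(BJ)/def2-SVP the methoxy member shows a reaction energy of -43.2 kcal/mol, the methyl member one of -34.4 kcal/mol; the difference comes to 8.8 kcal/mol, and the lower value belongs to the methoxy member.

The difference, the methyl member's reaction energy less the methoxy member's, is what a formal exchange would cost or give: the methyl member's reaction forwards together with the methoxy member's backwards.

On going from B3LYP/def2-SVP to B3LYP-D3(BJ)/def2-SVP the reaction energy of the methoxy member shifts by -8.2 kcal/mol, the one of the methyl member by -8.1 kcal/mol; the difference between the two changes by 0.1 kcal/mol, from +8.7 kcal/mol to +8.8 kcal/mol.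

Within the class (100 counted pairs from 84 reactions), by size, reaction energies shift by 8.2 kcal/mol in the median and differences change by 0.9 kcal/mol; eight in ten differences change by no more than 2.0 kcal/mol; a lower member is named at B3LYP/def2-SVP in 85 pairs; at B3LYP-D3(BJ)/def2-SVP that member stays lower in 81, gives way in none, and the call is too close in 4; this pair was itself counted for the class.

For one more pair from the class, no correction is applied: the difference at B3LYP/def2-SVP is taken over at B3LYP-D3(BJ)/def2-SVP, and eight times out of ten that misses by 2.0 kcal/mol or less; the lower member stays the lower in 81 of 85 pairs that can be ranked; one reaction energy alone shifts by 8.2 kcal/mol in the median, at least double the 0.9 kcal/mol of a difference; what is measured is the change of level, not the error of either level.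

The rule, applied to this pair, misses by 0.1 kcal/mol, within the 2.0 kcal/mol allowed; the ranking is the same both times: the methoxy member lies lower at B3LYP/def2-SVP and at B3LYP-D3(BJ)/def2-SVP.

How often such an estimate holds was counted on some computed cases of the class; for further cases it may hold less often.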